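Study notes, nitrone plus terminal alkyne, two ways to close the ring. Begin with what is drawn. The nitrone `c1ccc([N+:6](=[CH2:9])[O-:2])cc1` has a bare methylene end at C9, with two hydrogens and no substituent. N6 carries the phenyl ring and the positive formal charge, and O2 sits on N6 with the negative one. The alkyne `c1coc([C:7]#[CH:1])n1` has a hydrogen on C1. C7 carries the oxazole ring, attached through the ring carbon that stands between the ring oxygen and the ring nitrogen. The nitrone offers C9 and O2 as its two ends, the alkyne offers C1 and C7, and there are two ways to pair them.

The substituted carbon at oxygen path is `c1ccc([N+:6](=[CH2:9])[O-:2])cc1.c1coc([C:7]#[CH:1])n1>>c1ccc([N:6]2[CH2:9][CH:1]=[C:7](c3ncco3)[O:2]2)cc1`. Here C9-C1 forms and O2-C7 forms, which puts the oxazole ring on the ring carbon bonded to O2.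

The substituted carbon at carbon path is `c1ccc([N+:6](=[CH2:9])[O-:2])cc1.c1coc([C:7]#[CH:1])n1>>c1ccc([N:6]2[CH2:9][C:7](c3ncco3)=[CH:1][O:2]2)cc1`. Here C9-C7 forms and O2-C1 forms, which puts the oxazole ring on the ring carbon bonded to C9.

Both products are five-membered rings with N6 and O2 side by side. On both paths C9-N6 drops to a single bond, and the triple bond between C1 and C7 ends as a double bond.

What should the structures alone say about the fork? The forecaster reasoned that C1 would be the more open partner for the new carbon-carbon bond. The forecaster thought that the oxazole ring would have more room beside O2 than beside the incoming C9. The forecaster argued that the oxazole ring should stabilise partial positive character at C7 under attack by O2. It reasoned that O2 would be the most nucleophilic atom of the dipole. The forecaster reasoned that the mild pull of the oxazole ring would work the other way and keep the margin small. The forecaster expected that the substituted carbon at oxygen path would have the lower barrier. The forecaster guessed a figure for the gap as well.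

Here the level is ωB97M-V/def2-TZVP//B3LYP-D3(BJ)/def2-SVP in the gas phase, energies are told in electronic energy and a barrier is measured from the separated molecules, save where something else is named. On the ordering of the two barriers, the blind forecast that the substituted carbon at oxygen path would have the lower barrier does not hold: the barrier in electronic energy above the separated molecules at ωB97M-V/def2-TZVP//B3LYP-D3(BJ)/def2-SVP in the gas phase on the substituted carbon at oxygen path, 7.9 kcal/mol, is higher than that on the substituted carbon at carbon path, 5.2 kcal/mol. The blind forecast of 2.0 kcal/mol for the gap by which the substituted carbon at oxygen path would lie below the other, both barriers taken in electronic energy above the separated molecules at ωB97M-V/def2-TZVP//B3LYP-D3(BJ)/def2-SVP in the gas phase, came out 4.7 kcal/mol too large.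

Now into the two saddle points, where the reacting atoms of each path form a ring of five atoms. Bond orders are Wiberg bond orders in the IAO basis, at B3LYP-D3(BJ)/def2-SVP. Take the pairing of O2 with the oxazole-bearing carbon: C9-C1 has made 36% of its change in bond order at the transition state of the substituted carbon at oxygen path, and O2-C7 has made 19% of its change in bond order. Now the pairing of O2 with the terminal carbon: C9-C7 has made 28% of its change in bond order at the transition state of the substituted carbon at carbon path, and O2-C1 has made 27% of its change in bond order.

With both saddle points described, back to the energies. The substituted carbon at carbon path is favoured over the substituted carbon at oxygen path, of the paths computed. In numbers, the barrier in electronic energy above the separated molecules at ωB97M-V/def2-TZVP//B3LYP-D3(BJ)/def2-SVP in the gas phase of the substituted carbon at carbon path lies 2.7 kcal/mol below that of the substituted carbon at oxygen path.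

What separates the two saddle points? Start with overall progress: the mean share of their change in bond order that the two forming bonds have made at the transition state of the substituted carbon at oxygen path, 27%, and that at the transition state of the substituted carbon at carbon path, 28%, are about the same. Next, the balance between the two forming bonds within each: at the transition state of the substituted carbon at oxygen path, O2-C7 is less advanced than C9-C1, while at the transition state of the substituted carbon at carbon path, C9-C7 and O2-C1 are about equally far along. As a single figure for that balance, the synchronicity at the transition state of the substituted carbon at carbon path, 0.97, is larger than that at the transition state of the substituted carbon at oxygen path, 0.68. On the place along the reaction coordinate, the transition state is early in both paths.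

The two products are isomers, differing in where the oxazole ring stands, and each has its own reaction energy: the reaction energy in electronic energy between the separate, relaxed molecules of the two sides at ωB97M-V/def2-TZVP//B3LYP-D3(BJ)/def2-SVP in the gas phase on the substituted carbon at carbon path, -59.5 kcal/mol, is lower than that on the substituted carbon at oxygen path, -55.4 kcal/mol. Last, the barriers once more, taken at the level of the geometries: the barrier in electronic energy above the separated molecules at B3LYP-D3(BJ)/def2-SVP in the gas phase on the substituted carbon at carbon path, 0.4 kcal/mol, is lower than that on the substituted carbon at oxygen path, 1.6 kcal/mol.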